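How far along are the bonds when this molecule reaches its saddle point, and what does the climb cost? Let us put the step on the board: `N#CC[N+:1]([B-:6](F)(F)[CH2:4][CH:5]=[CH2:8])=[CH2:3]>>N#CC[N:1]([B:6](F)F)[CH2:3][CH2:8][CH:5]=[CH2:4]`. The step drawn here, read from left to right, is a transfer of the allyl group from boron to the imine carbon within the adduct of an allylborane with an imine, over a ring of six, giving an aminoborane.

We begin with the left side. N1 carries three groups: a methylene bearing the cyano group, the carbon C3 through a double bond, and the boron B6. N1 has a formal plus and B6 a formal minus. B6 also holds two fluorines and the chain C4, C5, C8, whose double bond lies between C5 and C8. On the right both formal charges are gone, and C8 is joined to C3. So C8-C3 forms and C4-B6 breaks. The drawing asks for more in the same step: C5-C4 rises to a double bond, while C8-C5 and N1-C3 each drop to a single bond. Now we follow the atoms round: N1, B6, C4, C5, C8, C3, and back to N1. At the saddle point the reacting atoms form a ring of six, a chair.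

That leaves us with some questions. How long are the forming and breaking bonds at the top? How far has each come? What happens to the charge on the two carbons that meet?

We take the lengths to start with. The optimised structure has 2.22 Å for C8-C3 and 1.74 Å for C4-B6 at the transition state. Beside these we set a C4-B6 distance of 1.64 Å at the reactant end of the path and a C8-C3 distance of 1.54 Å at the product end of the path.

To say how far each bond has come, we need a measure: charges are IAO charges and bond orders are Wiberg bond orders in the IAO basis, at B3LYP-D3(BJ)/def2-SVP. C8-C3 stands at 32% of its change in bond order at the transition state. C4-B6 stands at 20% of its change in bond order. On average the two forming and breaking bonds stand at 26% of their change in bond order.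

What of the other bonds around the ring? The saddle point carries a bond order of 1.23 for C5-C4 and a bond order of 1.56 for C8-C5. On the nitrogen side we find a bond order of 1.48 for N1-C3 and a bond order of 0.79 for B6-N1.

Now the two carbons that meet. For the imine carbon we have C3 with a charge of -0.05 e at the reactant end of the path and C3 with a charge of -0.08 e at the transition state. Its partner appears as C8 with a charge of -0.33 e at the reactant end of the path and C8 with a charge of -0.31 e at the transition state.

Where does that place the saddle point between the two ends? In the calculation, the transition state is early.

Then we come to the cost. Unless something else is named, an energy here is a free energy (harmonic, 1 atm) at ωB97M-V/def2-TZVP on geometries from B3LYP-D3(BJ)/def2-SVP in the gas phase and a barrier is counted from the reactant at its lowest located minimum. The climb to the chair comes out as a barrier of 8.8 kcal/mol above the reactant at its lowest located minimum, in free energy (harmonic, 1 atm) at ωB97M-V/def2-TZVP//B3LYP-D3(BJ)/def2-SVP in the gas phase.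

Does a surrounding medium move that number? Going from the gas phase to the SMD (solvation model based on density) continuum model of acetonitrile at B3LYP-D3(BJ)/def2-SVP, in electronic energy, moves the barrier, counted from the reactant at its lowest located minimum, by 0.6 kcal/mol: the two values count as about the same.

And where does the step end? The path closes with a reaction energy that comes to -25.6 kcal/mol between the reactant and the product, each at its lowest located minimum, in free energy (harmonic, 1 atm) at ωB97M-V/def2-TZVP//B3LYP-D3(BJ)/def2-SVP in the gas phase.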